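Looking at `C[C@]1(C2OCCO2)CC/[C:3](=[O+:1]/[O-:6])[CH2:9]C1>>C[C@]1(C2OCCO2)CC[C:3]([O:1][OH:6])=[CH:9]C1`, what does it take to carry H9 from C9 over to O6?

As drawn, from left to right, this step is a 1,4-shift of a hydrogen from the syn alkyl group of a carbonyl oxide to its end oxygen.

Reading the drawing: the carbonyl oxide sits on C3, a carbon of a six-membered carbocycle. O1 is bonded to C3 and carries the formal plus charge; O6 is the end oxygen and carries the formal minus. C9 is a ring methylene next to C3, and H9 is one of its hydrogens. The ring carbon opposite C3 bears a methyl group and a five-membered ring with two oxygens, and neither group is attached to a reacting atom.

H9-O6 forms and H9-C9 breaks. In the drawn product, C9-C3 rises to a double bond and C3-O1 drops to a single bond. So the open questions are these. How long are the two bonds to H9 at the saddle point? Which of them has come further? Where between the two ends does the transition state lie? Which atoms give up charge as H9 moves?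

The bond orders are of Wiberg's kind, in the IAO basis and the charges are IAO charges, at B3LYP-D3(BJ)/def2-SVP.

The saddle point has lengths of 1.40 Å for H9-O6 and 1.33 Å for H9-C9 at the transition state. For scale, the path starts with H9-C9 at 1.11 Å at the reactant end of the path and finishes with H9-O6 at 0.97 Å at the product end of the path.

Which bond has come further? At the transition state, H9-C9 and H9-O6 are about equally far along. The optimised saddle point carries H9-O6 with a bond order of 0.35 at the transition state and H9-C9 with a bond order of 0.51. Around C3 it has C9-C3 with a bond order of 1.31 and C3-O1 with a bond order of 1.31. On average the two forming and breaking bonds stand at 42% of their change in bond order, and the transition state is central. Along the path the bonds change in one stage.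

Now the charges, atom by atom. The moving atom shows H9 with a charge of 0.15 e at the reactant end of the path and H9 with a charge of 0.24 e at the transition state. Its new partner shows O6 with a charge of -0.47 e at the reactant end of the path and O6 with a charge of -0.41 e at the transition state. The carbon it departs shows C9 with a charge of -0.28 e at the reactant end of the path and C9 with a charge of -0.33 e at the transition state.

How high is the climb? The setting, unless another is named: electronic energy, ωB97M-V/def2-TZVP//B3LYP-D3(BJ)/def2-SVP, the gas phase, with a barrier measured from the reactant at its lowest located minimum. The calculation gives a barrier of 14.8 kcal/mol in electronic energy above the reactant at its lowest located minimum at ωB97M-V/def2-TZVP//B3LYP-D3(BJ)/def2-SVP in the gas phase.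

And where does the step end? The computed step closes with a reaction energy that comes to -20.7 kcal/mol in electronic energy between the reactant and the product, each at its lowest located minimum at ωB97M-V/def2-TZVP//B3LYP-D3(BJ)/def2-SVP in the gas phase.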